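Look at the left-hand partner, the nitrone `CC[N+:4](=[CH2:5])[O-:9]`. You see N4 carrying an ethyl group and a formal positive charge. N4 is joined to O9, which has no other neighbour and carries a formal negative charge, and by a double bond to C5, a methylene end. Now take the other partner, the alkene `CO[CH:6]=[CH2:2]`. Its double bond runs between C2, again a methylene end, and C6, which bears the methoxy group and one hydrogen. On the right-hand side you find `CC[N:4]1[CH2:5][CH2:2][C@H:6](OC)[O:9]1`.

The product carries a ring of five atoms. Walk round it and you pass N4, C5, C2, C6, O9 and then N4 again. The ethyl group stays on N4, the methoxy group stays on C6, and the formal charges are gone. C6 now has two oxygens on it: O9 in the ring and the oxygen of the methoxy group.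

The step drawn here, read from left to right, is a 1,3-dipolar cycloaddition of a nitrone to an alkene.

Compare the two sides and you can list the changes. Two bonds form: C5-C2, a new carbon-carbon bond, and O9-C6, a new carbon-oxygen bond. C5-N4 drops to a single bond, and C2-C6 drops to a single bond. The transition state of this step is endo, with the methoxy group as the reference group.

Turn now to the path itself, and follow it from the reactant end to the product end. The level is B3LYP-D3(BJ)/def2-SVP in the gas phase, the energies are given in electronic energy and a barrier is counted from the complex of the two partners, unless something else is named. The charges are IAO charges and the bond orders are of Wiberg's kind, in the IAO basis. Keep your eye on the atom pairs C5 and C2, O9 and C6.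

Once 3% of the stretch of the path in which the bonds change lies behind, the electronic energy at B3LYP-D3(BJ)/def2-SVP in the gas phase has come to 4.2 kcal/mol above the complex of the two partners; C5-C2 measures 2.73 Å (bond order 0.06), O9-C6 measures 2.59 Å (0.06).

Where does the transition state lie?

The transition state is reached at 43% of the stretch of the path in which the bonds change.

How high is it? The calculation gives a barrier that comes to 12.8 kcal/mol above the complex of the two partners, in electronic energy at B3LYP-D3(BJ)/def2-SVP in the gas phase. Beside it stands a barrier that comes to 16.7 kcal/mol above the complex of the two partners, in electronic energy at ωB97M-V/def2-TZVP//B3LYP-D3(BJ)/def2-SVP in the gas phase.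

Is this transition state early or late?

Early or late is judged here by the bond orders: on average the two forming bonds have come 35% of their way at the transition state (early under 40%, late over 60%), which makes it early; the place on the way, in per cent of the stretch, is a second measure. The path runs in one stage.

Now return to the same two pairs of atoms, C5 and C2, O9 and C6, on the product side of the transition state.

Once 97% of the stretch of the path in which the bonds change lies behind, the electronic energy at B3LYP-D3(BJ)/def2-SVP in the gas phase has come to 23.0 kcal/mol below the complex of the two partners; C5-C2 measures 1.56 Å (bond order 0.97), O9-C6 measures 1.58 Å (0.84). At 97% of that stretch the path is not yet at its end: the energy there lies 6.0 kcal/mol above the minimum at the product end of the path. The calculation gives a reaction energy that comes to -29.0 kcal/mol between the minima at the two ends of the path, in electronic energy at B3LYP-D3(BJ)/def2-SVP in the gas phase.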